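Notes to self on one ring closure. Bonds to make and break, read off `C[N+:5]([C-:6](c1ccccc1Cl)[CH:8]=[CH2:4])=[CH2:1]>>C[N:5]1[C:6](c2ccccc2Cl)=[CH:8][CH2:4][CH2:1]1`: C1-C4 forms, and no bond breaks outright. The rest is a shift along the chain. N5-C1 drops to a single bond, C8-C4 drops to a single bond, and C6-C8 rises to a double bond. As drawn, from left to right, this step is a 1,5-electrocyclisation of a C-vinyl azomethine ylide.

What sits where: N5 carries a methyl group and the formal plus charge, and C6 carries the formal minus charge and an ortho-chlorophenyl group. C8 holds one hydrogen and links C6 to C4. C1 and C4, the two ends that have to meet, are both methylene ends with only hydrogens on them. The product is a five-membered ring holding one nitrogen, with its double bond next to the aryl-bearing carbon, and its formal charges are gone.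

Open questions. How close are the two ends at the saddle point? How far has the new bond come there, and where do the shifting bonds stand? Does either end change its charge on the way in?

Distance, then. The optimised saddle point has C1-C4 measuring 2.46 Å at the transition state, to set beside C1-C4 measuring 1.54 Å at the product end of the path. Bond orders are Wiberg bond orders in the IAO basis and charges are IAO charges, at B3LYP-D3(BJ)/def2-SVP. The same structure carries a C1-C4 bond order of 0.42 at the transition state, and C1-C4 has covered 31% of the way to its product bond order. For the chain, the calculation has a C6-C8 bond order of 1.45, a C8-C4 bond order of 1.47 and an N5-C1 bond order of 1.31.

Now the charges at the two ends. For the methylene end on N5, the calculation pairs C1 with a charge of -0.31 e at the reactant end of the path with C1 with a charge of -0.25 e at the transition state. For the vinyl end, the pair is C4 with a charge of -0.36 e at the reactant end of the path and C4 with a charge of -0.35 e at the transition state.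

Where does this point lie between reactant and product? The saddle point is early. Is anything hiding along the way, such as a second stage? The path has a single stage.

Only now the energies. Unless something else is named, an energy here is an electronic energy at ωB97M-V/def2-TZVP on geometries from B3LYP-D3(BJ)/def2-SVP in the gas phase, and a barrier is counted from the reactant at its lowest located minimum. How high is the climb? It comes out as a barrier in electronic energy above the reactant at its lowest located minimum at ωB97M-V/def2-TZVP//B3LYP-D3(BJ)/def2-SVP in the gas phase that comes to 11.3 kcal/mol. Where does the step end? The calculation closes it with a reaction energy in electronic energy between the separate, relaxed molecules of the two sides at ωB97M-V/def2-TZVP//B3LYP-D3(BJ)/def2-SVP in the gas phase that comes to -44.6 kcal/mol.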